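Two bonds have to break in `COC(=O)C[C:9]1=[C:2](Cl)[CH2:7][C:6](=[O:8])[CH2:3]1>>COC(=O)C[C:9]([C:2](Cl)=[CH2:7])=[CH2:3].[C-:6]#[O+:8]`: C7-C6 and C3-C6, the two ring bonds at the carbonyl carbon C6. No bond forms between atoms that start unbonded, and the remaining changes are changes of order. C7-C2 rises to a double bond, C9-C3 rises to a double bond, and C2-C9 drops to a single bond. C6-O8, a double bond in the ketone, rises to a triple bond.

The reactant `COC(=O)C[C:9]1=[C:2](Cl)[CH2:7][C:6](=[O:8])[CH2:3]1` is a five-membered ring ketone. C6 bears O8 and is bonded to the methylene carbons C7 and C3. C7 is joined to C2, which bears the chlorine; C3 is joined to C9, which bears the side chain with the methyl ester; and C2 and C9 share the ring double bond. Both breaking bonds end at C6, so C6 leaves the ring with its oxygen as carbon monoxide, `[C-]#[O+]`. The remaining four ring carbons stay linked as an open chain in the order C7, C2, C9, C3. This chain is the diene `[CH2:7]=[C:2](Cl)[C:9](=[CH2:3])CC(=O)OC`, with double bonds at C7-C2 and C9-C3 and a single bond between C2 and C9. The chlorine stays on C2 and the ester side chain stays on C9, and neither takes part in any bond that changes. No hydrogen moves either: C7 and C3 begin as ring methylene groups and end as the two methylene ends of the diene.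

How high is the saddle point that connects these structures?

Each number in a solvent rests on single points at the gas-phase geometries, in electronic energy at B3LYP-D3(BJ)/def2-SVP, and is set against the gas phase; the barrier is counted from the minimum at the reactant end of the path; up to 0.5 kcal/mol counts as about the same. For the ring opening of `COC(=O)C[C:9]1=[C:2](Cl)[CH2:7][C:6](=[O:8])[CH2:3]1`, the calculation finds a barrier of 54.4 kcal/mol in the gas phase. With the conductor-like model, acetonitrile raises the barrier by 2.5 kcal/mol; toluene raises it by 1.4 kcal/mol. With SMD, acetonitrile raises the barrier by 4.5 kcal/mol; toluene raises it by 3.6 kcal/mol. For toluene SMD leaves the barrier 2.2 kcal/mol above the conductor-like model's, the larger of the two gaps between the models. The charges are IAO charges. The labelled atoms are the ring carbons C9, C2, C7, C6 and C3 and the ketone oxygen O8; at them C7-C6 and C3-C6 break, C7-C2 and C9-C3 rise to double bonds, C2-C9 drops to a single bond, and C6-O8 rises to a triple bond. The labelled atoms bear 0.42 e less charge, whatever its sign, at the transition state than at the reactant end of the path. Of every 100 steps computed alike whose labelled atoms bear over 0.10 e less charge, signs aside, at the transition state, acetonitrile in the conductor-like model lowers the barrier in 31, leaves it about the same in 35 and raises it in 34: this step is one of the 34 with the higher barrier; in SMD acetonitrile raises this step's barrier.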